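How do I read this step from its structures, and what barrier does it have?

Begin with the groups on the reacting atoms in `C[C:9](C)=[S+:7][O-:1].C[C:6]#[C:2]c1ccc(Br)cc1>>C[C:9]1(C)[S:7][O:1][C:6](C)=[C:2]1c1ccc(Br)cc1`. As drawn, from left to right, this step is a 1,3-dipolar cycloaddition of a sulfine (a thiocarbonyl oxide) to an alkyne.

Take the sulfine. Its sulfur, S7, has two neighbours: O1, joined to it by a single bond and carrying the formal negative charge, and C9, joined to it by a double bond. S7 itself carries the formal positive charge. C9 bears two methyl groups and no hydrogen.

Now the alkyne. Its triple bond joins C2 and C6, and each of these carbons carries one substituent. C6 bears a methyl group. C2 bears a phenyl ring with a bromine atom para to the alkyne, so the two ends of the triple bond differ.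

Which atoms meet? The connections in the product answer that: C9 is joined to C2, and O1 is joined to C6. So two bonds form, C9-C2 and O1-C6, each linking an end of the sulfine to an end of the alkyne. The oxygen goes to the carbon with the methyl group, and the carbon with the two methyl groups goes to the carbon with the aryl ring. C9-S7 drops to a single bond, and C2-C6 drops to a double bond.

The product holds a ring of five atoms, closed by these two new bonds. S7 and O1 stand side by side in it, both uncharged as drawn.

Geometries from B3LYP-D3(BJ)/def2-SVP; on them electronic energies in the gas phase, barriers from the complex of the two partners. This step's barrier reads 23.9 kcal/mol at B3LYP-D3(BJ)/def2-SVP and 29.5 kcal/mol at B3LYP-D3(BJ)/def2-TZVP, a move by +5.6 kcal/mol. The class's own record, 40 steps computed alike: a median move of +4.8 kcal/mol, eight of ten from +3.3 kcal/mol to +5.7 kcal/mol: this step lies inside that span. In eight of ten or more of these steps the class's median, added to the barrier at B3LYP-D3(BJ)/def2-SVP, gave the barrier at B3LYP-D3(BJ)/def2-TZVP to within 1.5 kcal/mol: on a next step of the class computed alike allow for that much. For this step the sum is 28.7 kcal/mol and the barrier at B3LYP-D3(BJ)/def2-TZVP 29.5 kcal/mol: 0.8 kcal/mol apart, within the allowance.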